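The ring of `Cl[C:3]1=[CH:9]C[CH:7]=[CH:6]1` carries chlorine on C3, an inner carbon of the diene unit C9-C3-C6-C7. C9 is the diene terminus bonded directly to C3, whereas C7 is bonded to C6, and a methylene group joins C9 to C7 to close the five-membered ring. In `COC(=O)[CH:1]=[CH2:2]` the ester group stands on C1, and C2 is a methylene end. Either terminus of the diene can meet either end of this double bond, and that choice is the first branch of the fork.

Two bonds form on every path. On the meta paths the new bonds are C9-C1 and C7-C2; on the para paths they are C9-C2 and C7-C1. On all four paths C3-C6 rises to a double bond, C9-C3 drops to a single bond, C6-C7 drops to a single bond and C1-C2 drops to a single bond. The reacting atoms form a ring of six atoms in each transition state. Each way of pairing the ends then goes by two names, exo and endo, and that is the second branch. The four products follow from these choices: the exo meta path leads to `COC(=O)[C@H]1C[C@@H]2C=C(Cl)[C@H]1C2`, the endo para path to `COC(=O)[C@H]1C[C@@H]2C[C@H]1C=C2Cl`, the endo meta path to `COC(=O)[C@@H]1C[C@@H]2C=C(Cl)[C@H]1C2` and the exo para path to `COC(=O)[C@H]1C[C@H]2C[C@@H]1C=C2Cl`.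

The forecaster reasoned that the chlorine on C3 would push electron density toward C9. It reasoned that the ester group would leave C2 as the most reactive end of the double bond. The forecaster expected that the best match would pair C9 with C2 and C7 with C1, and that the meta pairing would cost a little more. The forecaster argued that an endo ester group would interact with the developing pi system at C3 and C6. It judged that endo shapes should lie below exo shapes for both pairings. The forecaster thought that this endo advantage would outweigh the regiochemical one. The expected sequence of barriers, from the bottom up, would run endo para, endo meta, exo para, exo meta.

What follows is electronic energy at ωB97M-V/def2-TZVP on geometries from B3LYP-D3(BJ)/def2-SVP in the gas phase wherever nothing else is named, with each barrier counted from the separated molecules. The blind forecast that the barriers would rise in the order the endo para path, the endo meta path, the exo para path and the exo meta path stays open: the calculation does not settle it: in rising order of the barrier in electronic energy above the separated molecules at ωB97M-V/def2-TZVP//B3LYP-D3(BJ)/def2-SVP in the gas phase: the exo para path, 12.0 kcal/mol, and the endo para path, 12.2 kcal/mol, and the endo meta path, 12.6 kcal/mol, and the exo meta path, 12.9 kcal/mol, about the same.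

Of the two para paths, the barrier in electronic energy above the separated molecules at ωB97M-V/def2-TZVP//B3LYP-D3(BJ)/def2-SVP in the gas phase of the exo para path and that of the endo para path lie 0.2 kcal/mol apart, which counts as about the same. The exo para path and the endo para path lie too close to name a winner. The full series covers a range of 0.9 kcal/mol between the lowest and the highest value of the barrier in electronic energy above the separated molecules at ωB97M-V/def2-TZVP//B3LYP-D3(BJ)/def2-SVP in the gas phase in the series.

Attention can now pass to the transition states themselves. The bond orders are of Wiberg's kind, in the IAO basis and the charges are IAO charges, at B3LYP-D3(BJ)/def2-SVP. How far have the forming bonds come at each of them? The transition state is early in all four paths. Taking the paths in turn, on average the two forming bonds stand at 38% of their change in bond order at the transition state of the exo meta path, with a synchronicity of 0.84 at the transition state of the exo meta path. For the next path, on average the two forming bonds stand at 37% of their change in bond order at the transition state of the endo para path, with a synchronicity of 0.74 at the transition state of the endo para path. Of the two forming bonds on this path, C9-C2 is further along than C7-C1 at the transition state of the endo para path. The third path has its own pair of values: on average the two forming bonds stand at 38% of their change in bond order at the transition state of the endo meta path, with a synchronicity of 0.81 at the transition state of the endo meta path. For the fourth, on average the two forming bonds stand at 37% of their change in bond order at the transition state of the exo para path, with a synchronicity of 0.76 at the transition state of the exo para path. Of the two forming bonds here, C9-C2 is further along than C7-C1 at the transition state of the exo para path.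

The charges on the two carbons of the ester-bearing molecule can be set side by side in the same sequence. These carbons show C1 with a charge of -0.20 e at the transition state of the exo meta path and C2 with a charge of -0.26 e. The same two atoms then show C2 with a charge of -0.24 e at the transition state of the endo para path and C1 with a charge of -0.22 e. Next stand C1 with a charge of -0.20 e at the transition state of the endo meta path and C2 with a charge of -0.25 e. The series closes on C2 with a charge of -0.25 e at the transition state of the exo para path and C1 with a charge of -0.22 e.

Beyond the transition states lie the four products, and for the overall change, in rising order of the reaction energy in electronic energy between the separate, relaxed molecules of the two sides at ωB97M-V/def2-TZVP//B3LYP-D3(BJ)/def2-SVP in the gas phase: the endo meta path, -31.7 kcal/mol, and the exo para path, -31.7 kcal/mol, and the exo meta path, -31.5 kcal/mol, and the endo para path, -31.4 kcal/mol, about the same.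

A second set of barriers places a barrier of 6.7 kcal/mol in electronic energy above the separated molecules at B3LYP-D3(BJ)/def2-SVP in the gas phase on the exo meta path beside a barrier of 6.2 kcal/mol in electronic energy above the separated molecules at B3LYP-D3(BJ)/def2-SVP in the gas phase on the endo para path. The remaining two in that set are a barrier of 6.3 kcal/mol in electronic energy above the separated molecules at B3LYP-D3(BJ)/def2-SVP in the gas phase on the endo meta path and a barrier of 5.6 kcal/mol in electronic energy above the separated molecules at B3LYP-D3(BJ)/def2-SVP in the gas phase on the exo para path.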